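Which groups sit on the reacting atoms of `C[C:6]#[N+:8][CH2-:7].COC(OC)[C:3]#[C:2]C>>COC(OC)[C:3]1=[C:2](C)[C:6](C)=[N:8][CH2:7]1`?

As drawn, from left to right, this step is a 1,3-dipolar cycloaddition of a nitrile ylide to an alkyne.

The ylide is a chain of three atoms. C6 carries a methyl group, N8 carries a formal positive charge, and C7 is a methylene end with a formal negative charge.

And the alkyne? Its triple bond joins C2 and C3. C2 carries a methyl group. C3 carries a dimethoxymethyl group, a carbon with one hydrogen and two methoxy groups.

Which atoms of the two molecules join? C6-C2 forms and links the two carbons that bear methyl groups. C7-C3 forms and links the methylene end to the carbon that bears the dimethoxymethyl group.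

What does the product look like? A five-membered ring closes, running C3, C2, C6, N8, C7. C2-C3 drops to a double bond, and the carbon-nitrogen triple bond of the ylide appears as a double bond in the ring. The product carries no formal charge.

The structures are the gas-phase ones throughout, and a solvent model is laid on them in single-point calculations; every barrier is taken from the separated molecules; one level serves throughout, B3LYP-D3(BJ)/def2-SVP, and the energies are electronic. This step's barrier stands at 4.9 kcal/mol in the gas phase and at 5.9 kcal/mol in a conductor-like polarizable continuum model of toluene, a shift of +1.0 kcal/mol with the change of medium. With 305 steps of this class counted, this change of medium moves the barrier by +1.0 kcal/mol in the median; +0.6 kcal/mol to +1.4 kcal/mol covers eight of ten steps; this step, itself counted, lies within that span. Where a further step of this class comes in, the barrier in the conductor-like model of toluene is estimated as the one in the gas phase plus 1.0 kcal/mol, plus or minus 0.4 kcal/mol, the span's greatest distance from the median; the margin tells how well the one medium's barrier can stand in for the other's, nothing on the continuum model's accuracy. For the step at hand, 4.9 kcal/mol plus 1.0 kcal/mol gives 5.9 kcal/mol, the very value computed in the conductor-like model of toluene, to the tenth; had nothing been added, 1.0 kcal/mol would lie between the two.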